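`Fc1cc(F)cc(S[C:6]([O:9][CH2:4][CH:1]=[CH2:7])=[S:2])c1`

Let us look at the board. C6 carries three heteroatoms: the doubly bonded sulfur S2, the oxygen O9, and a second sulfur that links it to an aryl ring with two fluorines. O9 also bears an allyl group, whose methylene carbon is C4, whose middle carbon is C1 and whose terminal carbon is C7. S2 and C7 are the two ends of this chain of atoms, and a bond between them closes a ring.

We write the whole step out: `Fc1cc(F)cc(S[C:6]([O:9][CH2:4][CH:1]=[CH2:7])=[S:2])c1>>Fc1cc(F)cc(S[C:6](=[O:9])[S:2][CH2:7][CH:1]=[CH2:4])c1`. On the right, S2 holds the allyl group through C7, and C4 is now the terminal carbon. The new bond S2-C7 forms and O9-C4 breaks. C6-O9 rises to a double bond and S2-C6 drops to a single bond. C4-C1 rises to a double bond and C1-C7 drops to a single bond.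

The step drawn here, read from left to right, is a concerted [3,3] rearrangement of an O-allylic thiono compound to the S-allylic thiolo compound.

The saddle point and the minima on both sides were optimised at B3LYP-D3(BJ)/def2-SVP in gas phase, and every other level we take up today is a single point on those structures. At the saddle point the reacting atoms form a ring of six atoms, in a boat. Two questions stand open on the board. How high is the barrier, and what is the reaction energy? And how far do those numbers differ from level to level?

Energies are given in electronic energy at B3LYP-D3(BJ)/def2-SVP in the gas phase, unless something else is named, and a barrier is counted from the reactant at its lowest located minimum. We begin with the level of the optimisation, where the calculation gives a barrier of 25.4 kcal/mol at B3LYP-D3(BJ)/def2-SVP in the gas phase, in electronic energy, above the reactant at its lowest located minimum. The reaction itself comes with a -12.5 kcal/mol reaction energy at B3LYP-D3(BJ)/def2-SVP in the gas phase, in electronic energy, between the reactant and the product, each at its lowest located minimum.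

Now we remove the dispersion term and keep the basis set. That single point has a barrier of 26.0 kcal/mol at B3LYP/def2-SVP//B3LYP-D3(BJ)/def2-SVP in the gas phase, in electronic energy, above the reactant at its lowest located minimum. The reaction there comes with a -13.5 kcal/mol reaction energy at B3LYP/def2-SVP//B3LYP-D3(BJ)/def2-SVP in the gas phase, in electronic energy, between the reactant and the product, each at its lowest located minimum. For the term itself, at B3LYP-D3(BJ)/def2-SVP, in electronic energy, the D3(BJ) dispersion term moves the barrier, counted from the reactant at its lowest located minimum, by 0.6 kcal/mol, which counts as about the same.

Next we write a second functional and a second basis set on the board. The single point carries a barrier of 31.9 kcal/mol at M06-2X/def2-TZVP//B3LYP-D3(BJ)/def2-SVP in the gas phase, in electronic energy, above the reactant at its lowest located minimum. For the reaction we note a -12.6 kcal/mol reaction energy at M06-2X/def2-TZVP//B3LYP-D3(BJ)/def2-SVP in the gas phase, in electronic energy, between the reactant and the product, each at its lowest located minimum. In electronic energy in the gas phase, the change from B3LYP-D3(BJ)/def2-SVP to M06-2X/def2-TZVP//B3LYP-D3(BJ)/def2-SVP raises the barrier, counted from the reactant at its lowest located minimum, by 6.5 kcal/mol.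

A third functional with a third basis set completes our list. Its single point carries a barrier of 29.9 kcal/mol at ωB97X-D/6-311+G(d,p)//B3LYP-D3(BJ)/def2-SVP in the gas phase, in electronic energy, above the reactant at its lowest located minimum. For the reaction we note a -13.7 kcal/mol reaction energy at ωB97X-D/6-311+G(d,p)//B3LYP-D3(BJ)/def2-SVP in the gas phase, in electronic energy, between the reactant and the product, each at its lowest located minimum. In electronic energy in the gas phase, the change from B3LYP-D3(BJ)/def2-SVP to ωB97X-D/6-311+G(d,p)//B3LYP-D3(BJ)/def2-SVP raises the barrier, counted from the reactant at its lowest located minimum, by 4.5 kcal/mol.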